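What sits on the reacting atoms? In the azide `COc1ccc([N:5]=[N+:4]=[N-:7])cc1`, N5 stands at one end of a chain of three nitrogens and carries a benzene ring, which has a methoxy group on the carbon opposite N5. N4 is the middle nitrogen, with a formal positive charge, and N7 is the other end, with a formal negative charge and no substituent. In the nitrile `FC(F)(F)[C:2]#[N:3]`, C2 bears a trifluoromethyl group and is joined by a triple bond to N3, which bears no other group.

What does the step do with these two molecules? The reaction as drawn is `COc1ccc([N:5]=[N+:4]=[N-:7])cc1.FC(F)(F)[C:2]#[N:3]>>COc1ccc(-[n:5]2[n:4][n:7][n:3][c:2]2C(F)(F)F)cc1`. As drawn, from left to right, this step is a 1,3-dipolar cycloaddition of an organic azide to a cyano group.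

Which atoms pair up? Two bonds form. N5-C2 joins the nitrogen bearing the benzene ring to the carbon bearing the trifluoromethyl group, and N7-N3 joins the free end of the azide to the nitrile nitrogen.

What is new in the product? The molecule `COc1ccc(-[n:5]2[n:4][n:7][n:3][c:2]2C(F)(F)F)cc1` contains a tetrazole, a new five-membered ring of four nitrogens and one carbon, drawn with no formal charges. N5 now bears the benzene ring and two ring neighbours, and C2 bears the trifluoromethyl group between N5 and N3.

Gas phase, electronic energies, barriers from the separated molecules; the geometries come from B3LYP-D3(BJ)/def2-SVP.

This step's barrier reads 14.3 kcal/mol at B3LYP-D3(BJ)/def2-SVP and 19.1 kcal/mol at ωB97M-V/def2-TZVP, a move by +4.8 kcal/mol. Eight of ten of the 31 steps of its class computed alike show a move between +4.8 kcal/mol and +8.6 kcal/mol, with a median of +5.5 kcal/mol: this step lies at the lower edge of that span. The barrier at ωB97M-V/def2-TZVP of a next step computed alike is estimated by its barrier at B3LYP-D3(BJ)/def2-SVP with the class's median added, give or take 3.1 kcal/mol: it held in eight of ten or more of these steps. For this step the sum of 14.3 kcal/mol and the median is 19.8 kcal/mol; the barrier at ωB97M-V/def2-TZVP is 19.1 kcal/mol, 0.7 kcal/mol away, within the allowance; without the median the distance is 4.8 kcal/mol. This step belongs to the 31 steps counted.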